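`CC(C)/[C:9](=[N:3]\C)[N:1]=[N+:5]=[N-:6]`

Notes to self. C9 carries the isopropyl group and the azide chain, attached through N1. N3 is double-bonded to C9 and carries the methyl group. N6 is the terminal nitrogen of the azide chain. The step as drawn: `CC(C)/[C:9](=[N:3]\C)[N:1]=[N+:5]=[N-:6]>>CC(C)[c:9]1[n:3](C)[n:6][n:5][n:1]1`. The step drawn here, read from left to right, is an azide-tetrazole ring closure. N3-N6 is the new bond. The drawn product holds a ring of five atoms.

The forecaster reasoned that the lone pair on N3 would attack N6. It thought the methyl group would make N3 a stronger nucleophile and favour that attack. It also thought the isopropyl group would help a little. The forecaster expected bending of the azide to be the main cost of reaching the transition state. It expected repulsion between the two approaching nitrogens to add to that cost. For the energy of the whole step, the forecaster reasoned that turning a high-energy azide into a tetrazole with a new sigma bond would release energy. It also reasoned that lone-pair repulsion between adjacent ring nitrogens would hold the gain back.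

So, how high is the climb? Energies are given in electronic energy at ωB97M-V/def2-TZVP//B3LYP-D3(BJ)/def2-SVP in the gas phase, unless something else is named, and a barrier is counted from the reactant at its lowest located minimum. For this closure the calculation gives a barrier in electronic energy above the reactant at its lowest located minimum at ωB97M-V/def2-TZVP//B3LYP-D3(BJ)/def2-SVP in the gas phase that comes to 13.7 kcal/mol. The blind forecast of 19.0 kcal/mol for the barrier in electronic energy above the reactant at its lowest located minimum at ωB97M-V/def2-TZVP//B3LYP-D3(BJ)/def2-SVP in the gas phase was 5.3 kcal/mol too high.

Now the starting point of the count. The reactant end of the path is a zero of its own, and from there the calculation finds a barrier in electronic energy above the minimum at the reactant end of the path at ωB97M-V/def2-TZVP//B3LYP-D3(BJ)/def2-SVP in the gas phase that comes to 13.7 kcal/mol.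

Next, the level of theory. Keeping the structures of the saddle point and of the minima on both sides as B3LYP-D3(BJ)/def2-SVP gave them, the barrier in electronic energy above the reactant at its lowest located minimum in the gas phase is 13.3 kcal/mol at B3LYP-D3(BJ)/def2-SVP, 13.8 kcal/mol at B3LYP-D3(BJ)/def2-TZVP, 15.5 kcal/mol at M06-2X/6-311+G(d,p), 14.6 kcal/mol at M06-2X/6-31G(d) and 13.7 kcal/mol at ωB97M-V/def2-TZVP. Each shift below starts from the level of the geometries. Going from B3LYP-D3(BJ)/def2-SVP to B3LYP-D3(BJ)/def2-TZVP//B3LYP-D3(BJ)/def2-SVP, in electronic energy in the gas phase, moves the barrier, counted from the reactant at its lowest located minimum, by 0.5 kcal/mol, which counts as about the same. Next, going from B3LYP-D3(BJ)/def2-SVP to M06-2X/6-31G(d)//B3LYP-D3(BJ)/def2-SVP, in electronic energy in the gas phase, raises the barrier, counted from the reactant at its lowest located minimum, by 1.3 kcal/mol. With the bigger basis of that functional, going from B3LYP-D3(BJ)/def2-SVP to M06-2X/6-311+G(d,p)//B3LYP-D3(BJ)/def2-SVP, in electronic energy in the gas phase, raises the barrier, counted from the reactant at its lowest located minimum, by 2.3 kcal/mol.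

Solvent shifts come last, one model at a time. Going from the gas phase to a conductor-like polarizable continuum model of acetonitrile at B3LYP-D3(BJ)/def2-SVP, in electronic energy, moves the barrier, counted from the reactant at its lowest located minimum, by 0.9 kcal/mol, which counts as about the same. The partner model in that medium comes next: going from the gas phase to the SMD (solvation model based on density) continuum model of acetonitrile at B3LYP-D3(BJ)/def2-SVP, in electronic energy, lowers the barrier, counted from the reactant at its lowest located minimum, by 1.5 kcal/mol. Turning to the other medium, going from the gas phase to a conductor-like polarizable continuum model of toluene at B3LYP-D3(BJ)/def2-SVP, in electronic energy, moves the barrier, counted from the reactant at its lowest located minimum, by 0.5 kcal/mol, which counts as about the same. Its second model completes the set: going from the gas phase to the SMD (solvation model based on density) continuum model of toluene at B3LYP-D3(BJ)/def2-SVP, in electronic energy, moves the barrier, counted from the reactant at its lowest located minimum, by 0.9 kcal/mol, which counts as about the same.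

Now where the step leads. The path has a reaction energy of -23.4 kcal/mol in electronic energy between the minima at the two ends of the path at ωB97M-V/def2-TZVP//B3LYP-D3(BJ)/def2-SVP in the gas phase. The step has a reaction energy of -23.4 kcal/mol in electronic energy between the separate, relaxed molecules of the two sides at ωB97M-V/def2-TZVP//B3LYP-D3(BJ)/def2-SVP in the gas phase. The path also has a reaction energy of -17.0 kcal/mol in electronic energy between the minima at the two ends of the path at B3LYP-D3(BJ)/def2-SVP in the gas phase. The blind forecast of -15.0 kcal/mol for the reaction energy in electronic energy between the separate, relaxed molecules of the two sides at ωB97M-V/def2-TZVP//B3LYP-D3(BJ)/def2-SVP in the gas phase was 8.4 kcal/mol too high.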